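`CO[C@H:3]1[C:8](=O)[CH:1]=[C:2]1Cc1ccccc1>>CO/[CH:3]=[C:2](/Cc1ccccc1)[CH:1]=[C:8]=O`

`CO[C@@H:3]1[C:8](=O)[CH:1]=[C:2]1O[Si](C)(C)C>>CO/[CH:3]=[C:2](/O[Si](C)(C)C)[CH:1]=[C:8]=O`

As drawn, from left to right, either reaction is an electrocyclic ring opening of a cyclobutenone to a vinylketene.

What stays the same in the benzyl member and the trimethylsiloxy member is the ring, a four-carbon cyclobutenone. I read it round from the ketone: C8 carries the carbonyl oxygen and is bonded to C1 and C3. C1 bears one hydrogen and is double-bonded to C2. C3 carries one hydrogen and a methoxy group and is bonded to C2. The same bond work happens in both reactions. C8-C3 breaks, and that is the one bond broken; no new bond forms between atoms that were apart. The rest is a shift of bonds along the chain that is left: C8-C1 rises to a double bond, C2-C3 rises to a double bond, and C1-C2 drops to a single bond. The one thing changed is the group on C2: a benzyl group, joined through its methylene carbon, in the benzyl member, and a trimethylsiloxy group, joined through oxygen, in the trimethylsiloxy member. C2 is not an end of the breaking bond; it sits next to C3, and both of its ring bonds change order. Each product is an open chain: a ketene at C8 and C1, then the C2-C3 alkene, with the methoxy group on C3 and the varied group on C2.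

Electronic energy and the gas phase hold for every barrier here; the two barriers have one kind of zero: the reactant at its lowest located minimum; both levels are asked on one set of geometries, optimised at B3LYP-D3(BJ)/def2-SVP; a gap is called only where it is larger than 1.0 kcal/mol.

For the benzyl member the barrier at B3LYP-D3(BJ)/def2-SVP is 36.4 kcal/mol, for the trimethylsiloxy member it is 35.2 kcal/mol; the trimethylsiloxy member's is the lower by 1.2 kcal/mol.

At ωB97M-V/def2-TZVP one finds a barrier of 38.5 kcal/mol for the benzyl member and of 38.7 kcal/mol for the trimethylsiloxy member: 0.2 kcal/mol apart, and so too close to call.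

From B3LYP-D3(BJ)/def2-SVP to ωB97M-V/def2-TZVP the benzyl member's barrier moves by +2.1 kcal/mol and the trimethylsiloxy member's by +3.5 kcal/mol; taken as the trimethylsiloxy member's barrier less the benzyl member's, the gap is -1.2 kcal/mol at B3LYP-D3(BJ)/def2-SVP and +0.2 kcal/mol at ωB97M-V/def2-TZVP, a move of 1.4 kcal/mol.

Over 350 counted pairs, made of 307 reactions of this class, the sizes of the moves have these medians: 3.1 kcal/mol for a barrier, 0.5 kcal/mol for a gap; for eight of ten gaps the move is 0.9 kcal/mol or less; where the gap is called at B3LYP-D3(BJ)/def2-SVP, in 237 pairs, the order holds at ωB97M-V/def2-TZVP in 192, turns in none and is too close to call in 45; this pair is among those counted.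

With a further pair of the class in view, the gap at ωB97M-V/def2-TZVP is estimated as the gap at B3LYP-D3(BJ)/def2-SVP, plus or minus 0.9 kcal/mol in eight cases of ten; a barrier by itself moves by 3.1 kcal/mol in the median, at least twice as far as a gap (0.5 kcal/mol); none of these numbers says how accurate either level is.

The gap of this pair moves by 1.4 kcal/mol, which lies beyond the 0.9 kcal/mol of eight in ten; the order of the two is called at B3LYP-D3(BJ)/def2-SVP and too close to call at ωB97M-V/def2-TZVP.

How often such an estimate holds was counted on some computed cases of the class; for further cases it may hold less often.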